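`CC1(C)[CH:2]=[CH:1][CH:6]=[CH:4]1.c1ccc([CH:5]=[S:9])cc1`

Question: how high is the barrier of this step, given that one saddle point can be quoted as several numbers?

The ring of atoms in which the bonds change holds six atoms, C2, C1, C6, C4, S9 and C5, in the step `CC1(C)[CH:2]=[CH:1][CH:6]=[CH:4]1.c1ccc([CH:5]=[S:9])cc1>>CC1(C)[C@H:2]2[CH:1]=[CH:6][C@@H:4]1[S:9][C@H:5]2c1ccccc1`. The step drawn here, read from left to right, is a hetero-Diels-Alder reaction of a diene with a thiocarbonyl compound. In the five-membered ring of the diene, the carbon with the two methyl groups joins C2 and C4, the two ends of the diene; the other partner carries its phenyl group on C5. Two bonds form, C2-C5 and C4-S9. C2-C1 and C6-C4 drop to single bonds, C1-C6 rises to a double bond, and C5-S9 drops to a single bond. In the product, the dimethyl carbon bridges C2 and C4 across a new six-membered ring that holds S9. The transition state has the exo shape, with the phenyl group as its reference.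

Which kind of energy goes with the number, and from which zero does the count start? Energies are given in electronic energy at ωB97M-V/def2-TZVP//B3LYP-D3(BJ)/def2-SVP in the gas phase and a barrier is counted from the separated molecules, unless something else is named. For the two molecules apart, the calculation gives a barrier of 11.6 kcal/mol above the separated molecules, in electronic energy at ωB97M-V/def2-TZVP//B3LYP-D3(BJ)/def2-SVP in the gas phase.

Zero-point energy is the vibrational energy that a molecule retains at its lowest vibrational level. Including that term, the saddle point has a barrier of 13.0 kcal/mol above the separated molecules, in electronic energy with zero-point energy at ωB97M-V/def2-TZVP//B3LYP-D3(BJ)/def2-SVP in the gas phase. The next kind of energy brings a barrier of 12.4 kcal/mol above the separated molecules, in enthalpy at ωB97M-V/def2-TZVP//B3LYP-D3(BJ)/def2-SVP in the gas phase. The step after that brings a barrier of 26.4 kcal/mol above the separated molecules, in free energy (harmonic, 1 atm) at ωB97M-V/def2-TZVP//B3LYP-D3(BJ)/def2-SVP in the gas phase. The low modes get their own treatment, and the saddle point then has a barrier of 26.9 kcal/mol above the separated molecules, in free energy (low modes after Grimme, 1 atm) at ωB97M-V/def2-TZVP//B3LYP-D3(BJ)/def2-SVP in the gas phase. Changing the standard state leads to a barrier of 24.5 kcal/mol above the separated molecules, in free energy (harmonic, 1 M) at ωB97M-V/def2-TZVP//B3LYP-D3(BJ)/def2-SVP in the gas phase, and to a barrier of 25.1 kcal/mol above the separated molecules, in free energy (low modes after Grimme, 1 M) at ωB97M-V/def2-TZVP//B3LYP-D3(BJ)/def2-SVP in the gas phase.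

Where else can the count start? The minimum at the reactant end of the path is the complex of the two partners, and it serves as a zero of its own. From that minimum, the computed saddle point has a barrier of 16.1 kcal/mol above the complex of the two partners, in electronic energy at ωB97M-V/def2-TZVP//B3LYP-D3(BJ)/def2-SVP in the gas phase. The same zero carries a barrier of 20.5 kcal/mol above the complex of the two partners, in free energy (harmonic, 1 atm) at ωB97M-V/def2-TZVP//B3LYP-D3(BJ)/def2-SVP in the gas phase, and with the low modes treated apart, a barrier of 18.8 kcal/mol above the complex of the two partners, in free energy (low modes after Grimme, 1 atm) at ωB97M-V/def2-TZVP//B3LYP-D3(BJ)/def2-SVP in the gas phase. Counted from the complex of the two partners the barrier in electronic energy at B3LYP-D3(BJ)/def2-SVP in the gas phase is 6.5 kcal/mol higher than counted from the separated molecules. The depth of the complex is no sharp number here: in a double-zeta basis close partners borrow each other's basis functions, and that lowers both the complex and the transition state by a few kcal/mol against the separated molecules.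

Where does the step lead? The step has a reaction energy of -21.9 kcal/mol between the minima at the two ends of the path, in electronic energy at ωB97M-V/def2-TZVP//B3LYP-D3(BJ)/def2-SVP in the gas phase. The path shows a reaction energy of -15.6 kcal/mol between the minima at the two ends of the path, in electronic energy at B3LYP-D3(BJ)/def2-SVP in the gas phase.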